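Start with what sits on the reacting atoms in `FC(F)[C:4]#[N+:1][S-:8].C[C:6]1=[CH:2]CCC1=O>>C[C@:6]12C(=O)CC[C@H:2]1[C:4](C(F)F)=[N:1][S:8]2`. The step drawn here, read from left to right, is a 1,3-dipolar cycloaddition of a nitrile sulfide to an alkene. The nitrile sulfide is `FC(F)[C:4]#[N+:1][S-:8]`, a chain of three reacting atoms: C4, N1 and S8. C4 and N1 share a triple bond, N1 carries a formal plus charge and S8 a formal minus charge. C4 bears a difluoromethyl group, and S8 bears nothing beyond N1. The alkene is `C[C:6]1=[CH:2]CCC1=O`, a five-membered ring ketone with its ring double bond between C6 and C2. C6 bears a methyl group and stands directly next to the ketone carbon. C2 bears one hydrogen and stands next to a ring methylene. The two ends of the chain differ, and so do the two alkene carbons. The product, `C[C@:6]12C(=O)CC[C@H:2]1[C:4](C(F)F)=[N:1][S:8]2`, shows which end meets which carbon. Two bonds form: C4-C2 joins the carbon end of the chain to the hydrogen-bearing alkene carbon, and S8-C6 joins the sulfur end to the methyl-bearing one. C4-N1 goes from a triple bond to a double bond, and C2-C6 drops to a single bond. The new ring has five members, C2, C4, N1, S8 and C6, and shares the C2-C6 bond with the carbon ring of the ketone. C6 now bears the methyl group, the ketone carbon, C2 and S8, while C2 still has its hydrogen. C4 keeps the difluoromethyl group, and the product as drawn carries no formal charges. Geometries from B3LYP-D3(BJ)/def2-SVP; on them electronic energies in the gas phase, barriers from the complex of the two partners. Counted from the separated molecules this step's barrier at B3LYP/def2-SVP is 9.0 kcal/mol: the two first bind to a complex 0.9 kcal/mol below them, and it is from that complex that the climb to the saddle point starts; so the barriers here count from it. The depth of the complex is no sharp number here: in a double-zeta basis close partners borrow each other's basis functions, and that lowers both the complex and the transition state by a few kcal/mol against the separated molecules. From B3LYP/def2-SVP to B3LYP-D3(BJ)/def2-SVP this step's barrier goes from 9.9 kcal/mol to 7.0 kcal/mol: by -2.9 kcal/mol. For that change the class's median is -2.7 kcal/mol over 667 steps computed alike; eight of ten lie between -3.8 kcal/mol and -1.2 kcal/mol; this step lies inside that span. The barrier at B3LYP/def2-SVP with the class's median added came within 1.5 kcal/mol of the barrier at B3LYP-D3(BJ)/def2-SVP in eight of ten or more of these steps: allow for as much on a next step of the class. For this step too the sum came within the allowance: 7.2 kcal/mol, 0.2 kcal/mol from its barrier at B3LYP-D3(BJ)/def2-SVP; with nothing added the two barriers lie 2.9 kcal/mol apart; this step is one of the 667 steps counted.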